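I start with what sits on the reacting atoms. The diene `Cl/[CH:1]=[CH:6]/[CH:2]=[CH2:7]` has a chlorine on its end carbon C1. Its other end, C7, is a bare methylene end. The inner carbons C6 and C2 carry only hydrogen. The dienophile `O=C/[CH:8]=[CH:9]/Cl` has a group on each carbon of its double bond: the aldehyde group stands on C8 and a chlorine stands on C9.

The ends of the diene must join the ends of the dienophile. I see two ways to pair them. In the ortho pairing C7-C9 and C1-C8 form, and C1 becomes a neighbour of the aldehyde-bearing C8. In the meta pairing C7-C8 and C1-C9 form, and the two chlorine-bearing carbons become neighbours. Either way two bonds form. C2-C6 rises to a double bond. C7-C2 drops to a single bond, C6-C1 drops to a single bond, and C8-C9 drops to a single bond. The reacting atoms form a ring of six atoms at the transition state, with the diene s-cis. Each pairing comes as endo and as exo. That makes four paths, each with its own product: exo ortho to `O=C[C@H]1[C@H](Cl)C=CC[C@@H]1Cl`, exo meta to `O=C[C@@H]1CC=C[C@@H](Cl)[C@H]1Cl`, endo meta to `O=C[C@H]1CC=C[C@@H](Cl)[C@@H]1Cl` and endo ortho to `O=C[C@@H]1[C@H](Cl)C=CC[C@H]1Cl`.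

The forecaster reasoned that the chlorine on C1 would donate lone-pair density into the diene and raise the reactivity of C7. It expected the aldehyde to pull density out of the dienophile and leave C9 as the most electron-poor site. The forecaster judged that C7 with C9 and C1 with C8 would be the best orbital match. The forecaster expected that both meta paths would lie above both ortho paths. The forecaster argued that an aldehyde oriented under the diene would interact with the developing pi system at C2 and C6. It expected this interaction to lower the endo barrier within each pairing. The forecaster expected that the barriers would rise in the order endo ortho, exo ortho, endo meta, exo meta.

The level is ωB97M-V/def2-TZVP//B3LYP-D3(BJ)/def2-SVP in the gas phase and the energies are given in electronic energy, unless something else is named; a barrier is counted from the separated molecules. On the four barriers: the blind forecast that the barriers would rise in the order the endo ortho path, the exo ortho path, the endo meta path and the exo meta path holds as far as the calculation tells them apart: in rising order of the barrier in electronic energy above the separated molecules at ωB97M-V/def2-TZVP//B3LYP-D3(BJ)/def2-SVP in the gas phase: the endo ortho path, 17.2 kcal/mol; the exo ortho path, 18.3 kcal/mol, and the endo meta path, 18.4 kcal/mol, and the exo meta path, 18.7 kcal/mol, about the same.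

Now I walk each path to its transition state. The bond orders are of Wiberg's kind, in the IAO basis and the charges are IAO charges, at B3LYP-D3(BJ)/def2-SVP. One fact covers the whole series: the transition state is early in all four paths.

I take the exo ortho path. C7-C9 has made 45% of its change in bond order at the transition state of the exo ortho path, and C1-C8 has made 24% of its change in bond order. C7-C9 is further along than C1-C8 at the transition state of the exo ortho path.

Next comes the exo meta path, with its other pair of new bonds. C7-C8 has made 31% of its change in bond order at the transition state of the exo meta path, and C1-C9 has made 41% of its change in bond order.

The endo meta path makes the same pair of bonds. C7-C8 has made 31% of its change in bond order at the transition state of the endo meta path, and C1-C9 has made 41% of its change in bond order.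

The endo ortho path pairs C7 with C9 again. C7-C9 has made 47% of its change in bond order at the transition state of the endo ortho path, and C1-C8 has made 22% of its change in bond order. At the transition state of the endo ortho path, C1-C8 is less advanced than C7-C9.

Now the two paths that share the ortho bonds. The endo ortho path is favoured over the exo ortho path, of the paths computed. For that pair, the barrier in electronic energy above the separated molecules at ωB97M-V/def2-TZVP//B3LYP-D3(BJ)/def2-SVP in the gas phase of the exo ortho path lies 1.1 kcal/mol above that of the endo ortho path. Against the endo meta path, the barrier in electronic energy above the separated molecules at ωB97M-V/def2-TZVP//B3LYP-D3(BJ)/def2-SVP in the gas phase of the endo ortho path lies 1.2 kcal/mol below that of the endo meta path. Against the exo meta path, the barrier in electronic energy above the separated molecules at ωB97M-V/def2-TZVP//B3LYP-D3(BJ)/def2-SVP in the gas phase of the endo ortho path lies 1.5 kcal/mol below that of the exo meta path. Across the series I note a range of 1.5 kcal/mol between the lowest and the highest value of the barrier in electronic energy above the separated molecules at ωB97M-V/def2-TZVP//B3LYP-D3(BJ)/def2-SVP in the gas phase in the series.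

I turn to the two dienophile carbons at the saddle points. The exo ortho path carries -0.21 e on C8 at the transition state of the exo ortho path and -0.09 e on C9. The endo ortho path carries -0.20 e on C8 at the transition state of the endo ortho path and -0.10 e on C9. The exo meta path carries -0.21 e on C8 at the transition state of the exo meta path and -0.11 e on C9. The endo meta path carries -0.19 e on C8 at the transition state of the endo meta path and -0.12 e on C9.

What about the products? The exo ortho path comes to a reaction energy of -46.2 kcal/mol in electronic energy between the separate, relaxed molecules of the two sides at ωB97M-V/def2-TZVP//B3LYP-D3(BJ)/def2-SVP in the gas phase on the exo ortho path. The exo meta path comes to a reaction energy of -45.2 kcal/mol in electronic energy between the separate, relaxed molecules of the two sides at ωB97M-V/def2-TZVP//B3LYP-D3(BJ)/def2-SVP in the gas phase on the exo meta path. The endo meta path comes to a reaction energy of -46.3 kcal/mol in electronic energy between the separate, relaxed molecules of the two sides at ωB97M-V/def2-TZVP//B3LYP-D3(BJ)/def2-SVP in the gas phase on the endo meta path. The endo ortho path comes to a reaction energy of -46.4 kcal/mol in electronic energy between the separate, relaxed molecules of the two sides at ωB97M-V/def2-TZVP//B3LYP-D3(BJ)/def2-SVP in the gas phase on the endo ortho path.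

One last look at the barriers, now with the method behind the geometries. The exo ortho path has a barrier on the exo ortho path of 10.8 kcal/mol in electronic energy above the separated molecules at B3LYP-D3(BJ)/def2-SVP in the gas phase. The exo meta path has a barrier on the exo meta path of 11.9 kcal/mol in electronic energy above the separated molecules at B3LYP-D3(BJ)/def2-SVP in the gas phase. The endo meta path has a barrier on the endo meta path of 11.5 kcal/mol in electronic energy above the separated molecules at B3LYP-D3(BJ)/def2-SVP in the gas phase. The endo ortho path has a barrier on the endo ortho path of 9.8 kcal/mol in electronic energy above the separated molecules at B3LYP-D3(BJ)/def2-SVP in the gas phase.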